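How far along its path does the saddle point of this step lie, and does the step go with its class?

The groups at the reacting atoms can be read off the reaction as drawn: `C[Si](C)(C)[CH:9]=[C:4]=O.CC(C)=[C:3]=[O:2]>>CC(C)=[C:3]1[C@H:9]([Si](C)(C)C)[C:4](=O)[O:2]1`. On the left stand two ketenes. In `C[Si](C)(C)[CH:9]=[C:4]=O`, C9 carries a trimethylsilyl group and one hydrogen, and it is double-bonded to C4. C4 carries only its doubly bonded oxygen beside that. In `CC(C)=[C:3]=[O:2]`, C3 is double-bonded to O2 on one side and to a carbon bearing two methyl groups on the other. C3 itself bears no further group, so the two methyl groups stand one atom away from it. The trimethylsilyl group, by contrast, stands directly on a reacting carbon.

The step drawn here, read from left to right, is a [2+2] cycloaddition of two ketenes to a 4-alkylidene beta-lactone (the diketene type).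

Now follow the labels from left to right. C9 of the silyl ketene joins C3 of the dimethyl ketene, and the new bond C9-C3 forms. O2 of the dimethyl ketene joins C4 of the silyl ketene, and the new bond C4-O2 forms. C9-C4 drops to a single bond, and C3-O2 drops to a single bond. Each of these two old bonds survives as a link between its atoms, so nothing breaks outright.

The product is `CC(C)=[C:3]1[O:2][C:4](=O)[C@H:9]1[Si](C)(C)C`, and it holds a four-membered ring. Walk round that ring and you meet C3, C9, C4 and O2, then C3 again. C9 now has four single bonds: to the trimethylsilyl group, to its hydrogen, to C3 and to C4. C4 has kept its doubly bonded oxygen, which now stands outside the ring as a carbonyl group. O2 has become the ring oxygen, bridging C3 and C4. C3 has kept its double bond to the carbon with the two methyl groups, and that double bond also stands outside the ring.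

The question for the path concerns C9-C3 and C4-O2: how far has each of them come at the saddle point?

Counted from the complex of the two partners, the energies are electronic, at B3LYP-D3(BJ)/def2-SVP in the gas phase; how far a bond has come is measured by the share made of its change in Wiberg bond order from end to end of the path. 23.2 kcal/mol up to the saddle point, -21.9 kcal/mol from end to end of the path. The saddle point in numbers: C9-C3 1.66 Å (bond order 0.71) and C4-O2 2.47 Å (bond order 0.07). There the two forming bonds have come 39% of their way on the mean; in its class, 251 steps computed alike, the median is 33% and eight of ten lie between 26% and 44%: this step lies inside that span. Cut in two at their median reaction energy, -30.8 kcal/mol, these steps part so: the more downhill half has its saddle points at a median of 28%, the other half at 39%: in this class the bonds have come less far at the saddle points of the more downhill steps; this step is of the less downhill half. The 87 classes computed alike, cut in three by their median reaction energies: in the most downhill third (-107.9 kcal/mol to -31.5 kcal/mol) the classes' saddle points lie at a median of 27%, in the middle third at 39%, in the third at the uphill end (-9.5 kcal/mol to +39.7 kcal/mol) at 51%; this step's class, at -30.8 kcal/mol, is of the middle third; for related steps textbooks know this direction, the more downhill the earlier the saddle point, as the Hammond postulate. In 97 of every 100 steps of this step's class the bond that stands in C9-C3's place is further along at the saddle point than the one in C4-O2's, in 0 the other way round; in 3 the two are level or no call can be made; in this step C9-C3 is the further along. In this step's class the bonds have come within 11 points of the class's median in eight of ten or more of the steps: so much to allow for on a next step of the class; less far the more downhill that next step is.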